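Notes to self on `[H]/N=[CH:3]\[N:9](C)[C:6](=O)O>>C[N:9]=[C:3]=N.O=[CH:6]O`. Read the drawing before anything else. The reactant `[H]/N=[CH:3]\[N:9](C)[C:6](=O)O` has N9 in the middle, bearing three groups: a methyl group, the carboxyl carbon C6 and the carbon C3. C6 holds a carbonyl oxygen and a hydroxyl group. C3 holds H3 and a double bond to a terminal nitrogen that has its own hydrogen. The products are `C[N:9]=[C:3]=N` and `O=[CH:6]O`.

What has to change? C6-H3 forms. C3-H3 breaks. N9-C6 breaks. N9-C3 rises to a double bond, drawn single in the reactant and double in the product. The four reacting atoms C3, H3, C6 and N9 make a ring of four at the saddle point, and H3 is handed between two carbons that both sit on N9.

Now the view from the structures alone. The forecaster reasoned that a four-membered ring would give the bridging hydrogen poor overlap, so the barrier should be high. It thought that a hydride-like hydrogen going to the carboxyl carbon would help. It also reasoned that the lone pair on N9 could feed the new double bond, and that the products should be stable enough to keep the barrier from being extreme. On geometry, the forecaster argued that C6 would have to pyramidalise to take up the hydrogen and that the bond to N9 would have to stretch. It expected both demands to hold back the forming bond, so that C3-H3 should be stretched while C6-H3 should still be long. The forecaster concluded that the breaking bond to hydrogen would have made the greater share of its change.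

What does the saddle point look like? The calculation gives C6-H3 at 1.32 Å and C3-H3 at 1.65 Å and N9-C6 at 1.54 Å at the transition state. For the forming bond, the forecast of 1.42 Å for C6-H3 came out 0.10 Å too long, which counts as a hit. For the breaking one, the forecast of 1.38 Å for C3-H3 came out 0.27 Å too short.

How far has each bond come? A word on definitions: charges are IAO charges and bond orders are Wiberg bond orders in the IAO basis, at B3LYP-D3(BJ)/def2-SVP on the data set's geometries. In these terms C6-H3 has made 60% of its change in bond order at the transition state, and C3-H3 has made 73% of its change in bond order. On the pair of bonds to hydrogen: the blind forecast that C3-H3 would be further along than C6-H3 at the transition state has the numbers leaning in its favour: they put C3-H3 ahead, though not by enough on every measure for a firm call. The third bond is a separate matter: N9-C6 has made 32% of its change in bond order at the transition state, and at the transition state, C3-H3 is further along than N9-C6. The calculation also gives an N9-C3 bond order of 1.46 at the transition state. Over the set, the three forming and breaking bonds have made 55% of their change in bond order on average, and this is a central transition state.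

Is H3 a hydride at the saddle point? The calculation finds H3 with a charge of -0.01 e at the transition state and C6 with a charge of 0.48 e.

Only now the energies. Convention for these notes: what follows is electronic energy at B3LYP-D3/TZVP in the gas phase wherever nothing else is named, with each barrier counted from the reactant as the data set optimised it on its own. The energies are the RGD1 data set's own, at B3LYP-D3/TZVP; the set assigned the saddle point to this reaction with a trained classifier and reports no path followed from it at a DFT level; bond orders and charges are ours, at B3LYP-D3(BJ)/def2-SVP on the data set's geometries. The calculation gives a barrier of 83.0 kcal/mol in electronic energy at B3LYP-D3/TZVP in the gas phase (above the reactant as the data set optimised it on its own). Against that number, the blind forecast of 49.0 kcal/mol for the barrier in electronic energy at B3LYP-D3/TZVP in the gas phase (above the reactant as the data set optimised it on its own) came out 34.0 kcal/mol too low. Comparing the two sides, the calculation gives a reaction energy of 30.3 kcal/mol in electronic energy at B3LYP-D3/TZVP in the gas phase (between the molecules of the two sides, each as the data set optimised it on its own). For the way back, carbodiimide plus formic acid, it gives a reverse barrier of 52.7 kcal/mol in electronic energy at B3LYP-D3/TZVP in the gas phase (above the separate products, each as the data set optimised it on its own).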